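How high is the barrier for `c1cc(C2C[N:4](C2)C)cc2[nH]c(-c3ccc(F)cc3)c(c21)-c1ccncc1.C([CH2:2][Br:1])=C>>C=C[CH2:2][N@+:4]1(C)C[C@@H](c2ccc3c(-c4ccncc4)c(-c4ccc(F)cc4)[nH]c3c2)C1.[Br-:1]`, and what does its transition state look like?

Begin with the drawing. N4 sits in a four-membered ring, with a methyl group as its third substituent. The ring carbon across from N4 carries an indole bearing a pyridine ring and a fluorophenyl ring. On the other partner, C2 is a methylene carbon with Br1 on it and a vinyl group next to it. Two bonds have to change: N4-C2 forms and C2-Br1 breaks. On the product side the nitrogen carries a formal positive charge, and bromide stands alone as an anion.

The drawing shows an SN2 attack on an alkyl halide by a tertiary amine.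

From these structures the forecaster reasoned that two neutral molecules giving a pair of ions would pay dearly for separating charge. It expected the vinyl group and the good leaving group to help, along with an exposed lone pair on the nitrogen of the small ring. The forecaster reasoned that these aids would keep the electronic part of the barrier down. It also reasoned that bringing two molecules together would add an entropy cost to the free energy. The need for near ion-pair character should stretch the carbon-bromine bond strongly at the saddle point, and the forming nitrogen-carbon bond would stay well beyond its final length.

Now for what the calculation says.

The neural network potential OrbMol v2 supplied both geometries and energies.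

One convention covers the energies: gas-phase free energy (298 K and 1 atm, Grimme's treatment of low modes) is meant, measured from the separate molecules, if nothing else is said. For the bonds, bond orders (Wiberg) and charges are from GFN2-xTB.

In the allyl bromide of the reactants the computation returns C2-Br1 at 1.96 Å in the path's first minimum; in the product it has N4-C2 of length 1.50 Å at the end of the path. Between those two pictures lies the saddle point, and its computed structure has lengths of 1.97 Å for N4-C2 and 2.55 Å for C2-Br1 at the saddle point, with N4-C2-Br1 at 164° in the transition structure. The same structure carries an N4-C2 bond order of 0.35 at the saddle and a C2-Br1 bond order of 0.45.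

On the forming bond, the forecast of 2.07 Å for N4-C2 proved 0.10 Å too long. The guess of 2.47 Å for C2-Br1 lay 0.08 Å too short.

And the height of the step? The calculation arrives at a 34.0 kcal/mol barrier. The blind forecast of 24.0 kcal/mol for the barrier lay 10.0 kcal/mol too low. One starting conformer underlies the barrier. The potential was fitted to ωB97M-V with def2-TZVPD.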